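Picture yourself in the forecaster's seat. What could it see? Two small molecules, the list of bonds that change, and the method by which the saddle point would be located. What was hidden from it? Every number of the calculation. To fix the names, partner A is `[CH2:2]=[CH:8][OH:9]`, which bears C2, H9, C8 and O9, and partner B is `[CH2:3]=[CH:6]N`, which bears C3 and C6.

Read the drawing with me. H9 sits on O9 in the hydroxyl group, and O9-H9 breaks. C3-H9 forms at the methylene end of the amine-bearing alkene. C6-C2 forms between the carbon that carries the amino group and the methylene end of the other molecule. Count the reacting atoms round: C3, C6, C2, C8, O9, H9, a ring of six.

How did the forecaster go on from there? The forecaster reasoned that the amino group pushes electron density onto C3, so that C3 would be the natural place for the hydroxyl hydrogen to land. It reasoned that C6 would be left electrophilic, and that the hydroxyl group would make C2 nucleophilic. From this pairing it expected the hydrogen transfer to run ahead of the carbon-carbon bond. H9 should therefore sit roughly midway between O9 and C3 at the saddle point, with C3-H9 expected to be somewhat stretched from its final length. The C6-C2 contact was expected to be still quite long. The forecaster thought that the thermodynamic drive would pull the carbon-carbon coordinate toward the reactant side, but that the advanced hydrogen transfer would place the transition state overall in the middle of the path. For the barrier, the forecaster argued that an unactivated reaction of this type would be expensive. It expected the acidic hydrogen, the basic carbon and the complementary charges to bring the cost down, and it expected the compact ring and the loss of conjugation to add some back.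

Now to the calculated saddle point. Where do the three bonds stand? The geometry shows C3-H9 at 1.26 Å and C6-C2 at 2.66 Å and O9-H9 at 1.36 Å at the transition state. For reference, the path starts with an O9-H9 distance of 0.98 Å at the reactant end of the path, and it finishes with a C3-H9 distance of 1.10 Å at the product end of the path and a C6-C2 distance of 1.56 Å.

How far has each bond changed? A word on definitions: bond orders are Wiberg bond orders in the IAO basis and charges are IAO charges. On that scale, O9-H9 has covered 61% of the way to its product bond order at the transition state, and C3-H9 has covered 57% of the way to its product bond order. For the carbon-carbon contact, C6-C2 has covered 20% of the way to its product bond order. As for the sequence, along the path C3-H9 changes before C6-C2, and the path has a single stage. Does charge move between the molecules? Yes: partner B has given up 0.25 e of charge at the transition state.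

How high is the climb? One convention before the number: barriers are counted from the complex of the two partners; unless something else is named they are given in electronic energy, in the gas phase, at B3LYP-D3(BJ)/def2-SVP. The calculation gives a barrier of 21.3 kcal/mol in electronic energy above the complex of the two partners at B3LYP-D3(BJ)/def2-SVP in the gas phase. Over the whole path it gives a reaction energy of -20.7 kcal/mol in electronic energy between the minima at the two ends of the path at B3LYP-D3(BJ)/def2-SVP in the gas phase.

Now you can go through the guesses one at a time. On the hydrogen's new bond: the blind forecast of 1.35 Å for C3-H9 at the transition state came out 0.09 Å too long, which counts as a hit. On the carbon-carbon contact: the forecast of 2.15 Å for C6-C2 came out 0.51 Å too short. On the place of the saddle point along the path: the blind forecast that the transition state would be central holds: this is a central transition state. On the energy: the blind forecast of 27.0 kcal/mol for the barrier in electronic energy above the complex of the two partners at B3LYP-D3(BJ)/def2-SVP in the gas phase came out 5.7 kcal/mol too high.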